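Groups at the reacting atoms, read off the drawing `CS[C:2](=[S:7])[O:1][CH2:8][CH2:5]OC(C)C>>CS[C:2]([SH:7])=[O:1].CC(C)O[CH:5]=[CH2:8]`: C2 bears a methylthio group, a double bond to S7 and a single bond to O1, and C5 bears an isopropoxy group. As drawn, from left to right, this step is a Chugaev elimination. The reactant `CS[C:2](=[S:7])[O:1][CH2:8][CH2:5]OC(C)C` is an open chain: O1 links C2 to the methylene C8, and C8 is bonded to C5, another methylene, which holds H5 beside its isopropoxy oxygen. Two molecules stand on the product side. One is `CS[C:2](=[O:1])[SH:7]`, where C2 holds the methylthio group, O1 and S7, and S7 is a thiol sulfur. The other is `[CH2:8]=[CH:5]OC(C)C`, isopropyl vinyl ether, with C5 as the alkene carbon that carries the isopropoxy oxygen and C8 as its methylene end. The new bond is H5-S7. H5 passes from C5 to S7, and H5-C5 is lost. C8-O1 breaks. C5-C8 rises to a double bond, O1-C2 rises to a double bond, and C2-S7 drops to a single bond. At the transition state the reacting atoms H5, S7, C2, O1, C8 and C5 form a ring of six atoms. Reaction energies are differences between the separate, relaxed molecules of the two sides; one set of geometries, optimised at B3LYP-D3(BJ)/def2-SVP, serves both levels; the energies are electronic, in the gas phase. At M06-2X/def2-TZVP this step's reaction energy is 6.8 kcal/mol; at ωB97M-V/def2-TZVP it is 5.7 kcal/mol, a shift of -1.1 kcal/mol. In this class, with 148 steps counted, shifts run from -1.5 kcal/mol to -0.3 kcal/mol in eight cases of ten, with a median of -0.8 kcal/mol; this step is among those counted and lies inside that span. For a further step in this class, its reaction energy at M06-2X/def2-TZVP less 0.8 kcal/mol stands for the one at ωB97M-V/def2-TZVP, allowing 0.7 kcal/mol, as far as that span reaches from the median; what the margin covers is the shift's spread among the counted steps, not the error of either level. This step by the rule: 6.8 kcal/mol less 0.8 kcal/mol comes to 6.0 kcal/mol, against 5.7 kcal/mol at ωB97M-V/def2-TZVP; the difference, 0.3 kcal/mol, is inside the margin.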